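`F[Si:6](F)(F)[CH2:4]/[CH:3]=[CH:2]/C1CCC1`

Si6-C2 has to form and Si6-C4 has to break in `F[Si:6](F)(F)[CH2:4]/[CH:3]=[CH:2]/C1CCC1>>F[Si:6](F)(F)[C@H:2](C1CCC1)[CH:3]=[CH2:4]`. The silicon atom, with its three fluorines, starts on the methylene end C4 and ends on C2, the carbon that bears the four-membered ring. C3 stays between them as the middle atom of the three-carbon unit. C4-C3 rises to a double bond, and C3-C2 drops to a single bond. The step drawn here, read from left to right, is a 1,3-silyl shift of an allylsilane.

What does this passage of silicon cost? How does that figure change with the kind of energy quoted, and with the level of theory? Where does the step end? For the numbers that answer these questions, the level is ωB97M-V/def2-TZVP//B3LYP-D3(BJ)/def2-SVP in the gas phase and the energies are given in electronic energy, unless something else is named; a barrier is counted from the reactant at its lowest located minimum. In the calculation, the passage of silicon from C4 to C2 has a barrier in electronic energy above the reactant at its lowest located minimum at ωB97M-V/def2-TZVP//B3LYP-D3(BJ)/def2-SVP in the gas phase that comes to 46.6 kcal/mol.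

That figure is one of several for the same saddle point. Bringing in zero-point energy, the computed step has a barrier in electronic energy with zero-point energy above the reactant at its lowest located minimum at ωB97M-V/def2-TZVP//B3LYP-D3(BJ)/def2-SVP in the gas phase that comes to 45.8 kcal/mol. In enthalpy, the same saddle point has a barrier in enthalpy above the reactant at its lowest located minimum at ωB97M-V/def2-TZVP//B3LYP-D3(BJ)/def2-SVP in the gas phase that comes to 45.2 kcal/mol. The harmonic free energy gives a barrier in free energy (harmonic, 1 atm) above the reactant at its lowest located minimum at ωB97M-V/def2-TZVP//B3LYP-D3(BJ)/def2-SVP in the gas phase that comes to 48.3 kcal/mol. The treatment of low modes after Grimme places the entropy of each vibration between that of a harmonic oscillator and that of a free rotor, closer to the rotor the softer the vibration, and keeps zero-point energy and enthalpy harmonic. With that treatment, the calculation arrives at a barrier in free energy (low modes after Grimme, 1 atm) above the reactant at its lowest located minimum at ωB97M-V/def2-TZVP//B3LYP-D3(BJ)/def2-SVP in the gas phase that comes to 47.2 kcal/mol. The standard state comes next, and the harmonic treatment yields a barrier in free energy (harmonic, 1 M) above the reactant at its lowest located minimum at ωB97M-V/def2-TZVP//B3LYP-D3(BJ)/def2-SVP in the gas phase that comes to 48.3 kcal/mol. The treatment of low modes yields a barrier in free energy (low modes after Grimme, 1 M) above the reactant at its lowest located minimum at ωB97M-V/def2-TZVP//B3LYP-D3(BJ)/def2-SVP in the gas phase that comes to 47.2 kcal/mol. The shifts between kinds of energy can also be taken at the level of the geometries. Going from electronic energy to enthalpy at B3LYP-D3(BJ)/def2-SVP in the gas phase lowers the barrier, counted from the reactant at its lowest located minimum, by 1.4 kcal/mol. Going from electronic energy to free energy (harmonic, 1 atm) at B3LYP-D3(BJ)/def2-SVP in the gas phase raises the barrier, counted from the reactant at its lowest located minimum, by 1.7 kcal/mol.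

The structures stay fixed while the method changes. Turning to the level of theory, level after level on the same structures (the saddle point and the minima on both sides, from B3LYP-D3(BJ)/def2-SVP), the barrier in electronic energy above the reactant at its lowest located minimum in the gas phase reads 45.9 kcal/mol at B3LYP-D3(BJ)/def2-SVP, 49.2 kcal/mol at B3LYP/6-31G(d), 47.2 kcal/mol at B3LYP-D3(BJ)/6-31G(d), 45.8 kcal/mol at M06-2X/def2-TZVP and 46.6 kcal/mol at ωB97M-V/def2-TZVP. Set against the geometry's own level, from B3LYP-D3(BJ)/def2-SVP to B3LYP/6-31G(d)//B3LYP-D3(BJ)/def2-SVP the barrier, counted from the reactant at its lowest located minimum, rises by 3.3 kcal/mol; both barriers are in electronic energy in the gas phase. On the same geometries, from B3LYP-D3(BJ)/def2-SVP to B3LYP-D3(BJ)/6-31G(d)//B3LYP-D3(BJ)/def2-SVP the barrier, counted from the reactant at its lowest located minimum, rises by 1.3 kcal/mol; both barriers are in electronic energy in the gas phase. Finally, from B3LYP-D3(BJ)/def2-SVP to M06-2X/def2-TZVP//B3LYP-D3(BJ)/def2-SVP the barrier, counted from the reactant at its lowest located minimum, moves by 0.1 kcal/mol, which counts as about the same; both barriers are in electronic energy in the gas phase.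

The step has a 1.9 kcal/mol reaction energy in electronic energy between the minima at the two ends of the path at B3LYP-D3(BJ)/def2-SVP in the gas phase. The same path has a 2.9 kcal/mol reaction energy in electronic energy between the minima at the two ends of the path at ωB97M-V/def2-TZVP//B3LYP-D3(BJ)/def2-SVP in the gas phase.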